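`COC(=O)C[N+:5](=[CH2:3])[O-:7].Clc1cccc([C:6]#[CH:9])c1`

The ring to keep in mind at the saddle point has five reacting atoms, C3, N5, O7, C9 and C6, in this step: `COC(=O)C[N+:5](=[CH2:3])[O-:7].Clc1cccc([C:6]#[CH:9])c1>>COC(=O)C[N:5]1[CH2:3][C:6](c2cccc(Cl)c2)=[CH:9][O:7]1`. As drawn, from left to right, this step is a 1,3-dipolar cycloaddition of a nitrone to an alkyne.

Reading the left side: C3 is a methylene end, double-bonded to N5, which carries a formal plus charge. N5 also holds O7, with a formal minus charge, and the side chain with the ester group. In the other molecule, C6 carries the chlorophenyl ring and C9 carries the terminal hydrogen, with a triple bond between them. On the right side both formal charges are gone. Two bonds form: C3-C6 and O7-C9. C3-N5 drops to a single bond, and C6-C9 is drawn as a double bond in the product, with the chlorophenyl ring on C6.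

Note for later: the saddle point and the minima on both sides were optimised at B3LYP-D3(BJ)/def2-SVP in gas phase. Every other level here is a single point on those geometries. Open questions: how high is the barrier for this one saddle point at each level? How far from the starting number does each level stand? And what does each level say about the two ends of the step?

From here on, unless the sentence names something else, read every energy as electronic energy at B3LYP-D3(BJ)/def2-SVP in the gas phase and every barrier as measured from the separated molecules. The calculation gives, as the starting number, a barrier of 4.7 kcal/mol in electronic energy above the separated molecules at B3LYP-D3(BJ)/def2-SVP in the gas phase. The first single point on that saddle point comes out as a barrier of 6.7 kcal/mol in electronic energy above the separated molecules at M06-2X/6-31G(d)//B3LYP-D3(BJ)/def2-SVP in the gas phase. Next in line stands a barrier of 11.7 kcal/mol in electronic energy above the separated molecules at M06-2X/def2-TZVP//B3LYP-D3(BJ)/def2-SVP in the gas phase. The second group of single points opens with a barrier of 7.7 kcal/mol in electronic energy above the separated molecules at ωB97X-D/def2-SVP//B3LYP-D3(BJ)/def2-SVP in the gas phase. It closes with a barrier of 12.9 kcal/mol in electronic energy above the separated molecules at ωB97X-D/def2-TZVP//B3LYP-D3(BJ)/def2-SVP in the gas phase.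

Now the two ends of the step, the separate starting molecules against the closed ring of the product. The starting entry is a reaction energy that comes to -55.0 kcal/mol in electronic energy between the separate, relaxed molecules of the two sides at B3LYP-D3(BJ)/def2-SVP in the gas phase. In the same sequence of single points, the computed entry is a reaction energy that comes to -60.7 kcal/mol in electronic energy between the separate, relaxed molecules of the two sides at M06-2X/6-31G(d)//B3LYP-D3(BJ)/def2-SVP in the gas phase. Then comes a reaction energy that comes to -51.8 kcal/mol in electronic energy between the separate, relaxed molecules of the two sides at M06-2X/def2-TZVP//B3LYP-D3(BJ)/def2-SVP in the gas phase. The second group has a reaction energy that comes to -59.5 kcal/mol in electronic energy between the separate, relaxed molecules of the two sides at ωB97X-D/def2-SVP//B3LYP-D3(BJ)/def2-SVP in the gas phase. Its other entry is a reaction energy that comes to -51.8 kcal/mol in electronic energy between the separate, relaxed molecules of the two sides at ωB97X-D/def2-TZVP//B3LYP-D3(BJ)/def2-SVP in the gas phase.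

Back to the saddle point with its ring of five atoms, and to the distance of each barrier from the starting number. With B3LYP-D3(BJ)/def2-SVP as the reference, M06-2X/6-31G(d)//B3LYP-D3(BJ)/def2-SVP gives a barrier, counted from the separated molecules, that is 2.0 kcal/mol higher, in electronic energy in the gas phase. Keeping to the same sequence, with B3LYP-D3(BJ)/def2-SVP as the reference, M06-2X/def2-TZVP//B3LYP-D3(BJ)/def2-SVP gives a barrier, counted from the separated molecules, that is 7.0 kcal/mol higher, in electronic energy in the gas phase. Opening the second group, with B3LYP-D3(BJ)/def2-SVP as the reference, ωB97X-D/def2-SVP//B3LYP-D3(BJ)/def2-SVP gives a barrier, counted from the separated molecules, that is 3.0 kcal/mol higher, in electronic energy in the gas phase. And to close the sequence, with B3LYP-D3(BJ)/def2-SVP as the reference, ωB97X-D/def2-TZVP//B3LYP-D3(BJ)/def2-SVP gives a barrier, counted from the separated molecules, that is 8.2 kcal/mol higher, in electronic energy in the gas phase.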